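`C[n:9]1[n:4][c:5](-c2ccccc2F)[o:2][c:6]1=O`

Reading the drawing from the ring outward, a methyl group sits on N9, an ortho-fluorophenyl group sits on C5, and an unlabelled oxygen is double-bonded to C6. The reaction as drawn is `C[n:9]1[n:4][c:5](-c2ccccc2F)[o:2][c:6]1=O>>C[N-:9][N+:4]#[C:5]c1ccccc1F.O=[C:6]=[O:2]`. The step drawn here, read from left to right, is a loss of carbon dioxide from a 1,3,4-oxadiazol-2(3H)-one to a nitrile imine. The reactant is a five-membered ring holding two nitrogens, two carbons and one oxygen. Going round it, N9 is bonded to N4, N4 to C5, C5 to O2, O2 to C6, and C6 back to N9. N9 carries no hydrogen: its three neighbours are the methyl carbon, N4 and C6. C5 is bonded to N4, O2 and the benzene ring. C6 is the carbonyl carbon, with O2 and N9 as its ring neighbours. The fluorine stands on the benzene carbon next to the one bonded to C5, and none of its bonds is among those that change. Two ring bonds break in this step: C5-O2 and N9-C6. These two breaks split the ring into a piece of two ring atoms, O2 and C6, and a piece of three ring atoms, N9, N4 and C5. The smaller piece, with the carbonyl oxygen still on C6, is carbon dioxide, `O=[C:6]=[O:2]`, and C6-O2 rises to a double bond. The other piece is `C[N-:9][N+:4]#[C:5]c1ccccc1F`, in which C5-N4 is drawn as a triple bond, N4 bears a positive charge, and N9 bears a negative charge and the methyl group. Counted from the reactant at its lowest located minimum: electronic energies, gas phase, geometries from B3LYP-D3(BJ)/def2-SVP throughout. At B3LYP-D3(BJ)/def2-SVP this step's barrier is 53.0 kcal/mol, at ωB97M-V/def2-TZVP 59.2 kcal/mol: a move by +6.2 kcal/mol. The 83 steps of its class computed alike show +5.6 kcal/mol in the median for that change, eight of ten between +5.0 kcal/mol and +6.7 kcal/mol: this step lies inside that span. Add the class's median to a barrier at B3LYP-D3(BJ)/def2-SVP: in eight of ten or more of these steps the sum lay within 1.1 kcal/mol of the barrier at ωB97M-V/def2-TZVP; on a next step of the class allow for as much. For this step too the sum came within the allowance: 58.6 kcal/mol, 0.6 kcal/mol from its barrier at ωB97M-V/def2-TZVP; taken as it is, the barrier at B3LYP-D3(BJ)/def2-SVP misses that at ωB97M-V/def2-TZVP by 6.2 kcal/mol; this step is one of the 83 steps counted.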